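Note to self, the step as drawn: `c1coc([C@H:3]2[CH:6]=[CH:10][CH2:8][CH:9]=[CH:5]2)c1>>c1coc(-[c:3]2[cH:6][cH:10][cH:8][cH:9][cH:5]2)c1.[H][H]`. C3 bears the furan ring, attached through the furan carbon next to its oxygen, plus one hydrogen, H3; C8 bears H8 and a further, unnamed hydrogen. As drawn, from left to right, this step is a loss of dihydrogen from a cyclohexa-1,4-diene to an arene. The carbocycle in the reactant has six members. C6 and C5 flank C3, with C6 doubly bonded to C10 and C5 doubly bonded to C9. C10 and C9 flank C8, so two ring atoms separate C3 from C8 on each side. Two bonds break, H3-C3 and C8-H8, and one forms, H3-H8, between hydrogens that start on different ring carbons. On the product side stand dihydrogen and a benzene ring with the furan on C3. C3-C6, C3-C5, C10-C8 and C8-C9, drawn single in the reactant, gain double-bond character in that benzene ring. C6-C10 and C9-C5, drawn double in the reactant, are ring bonds of the arene in the product. Every barrier here is an electronic energy at B3LYP-D3(BJ)/def2-SVP; a solvent model enters by single points alone, on the geometries optimised in the gas phase; a barrier is counted from the reactant at its lowest located minimum. This step's barrier is 42.8 kcal/mol in the gas phase and 42.6 kcal/mol in a conductor-like polarizable continuum model of toluene; that makes a shift of -0.2 kcal/mol. Across the 117 steps counted in this class, a median shift of -0.2 kcal/mol is found, and a span of -0.3 kcal/mol to -0.1 kcal/mol for eight of ten; this step is one of the counted; it lies within that span. Should a further step of the class come up, to get the barrier in the conductor-like model of toluene, take 0.2 kcal/mol off the one in the gas phase; the margin that goes with the estimate is 0.1 kcal/mol, the span's greatest distance from the median; such a margin leaves the continuum model's own error aside. Put to this step, the rule gives 42.8 kcal/mol less 0.2 kcal/mol, or 42.6 kcal/mol: to the tenth the barrier computed in the conductor-like model of toluene; the barrier in the gas phase, left as it is, lies 0.2 kcal/mol from the value computed in the conductor-like model of toluene.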